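The ethyl member: `CO[C:6]#[CH:7].CCO[BH:1]OCC>>CCO[B:1](OCC)/[CH:7]=[CH:6]/OC`. The cyclopropyl member: `CO[C:6]#[CH:7].C1CC1O[BH:1]OC1CC1>>CO/[CH:6]=[CH:7]/[B:1](OC1CC1)OC1CC1`.

The two reactions drawn here belong to one class: read from left to right, each is a hydroboration of an alkyne by a free monomeric borane, boron and hydrogen adding to one side over four centres.

Same in both: the alkyne, and everything that happens at the reacting atoms. The alkyne is a terminal one, with a methoxy group on C6 and a hydrogen on C7. Its partner is a borane: B1 bears H1 and two alkoxy oxygens. Across the four centres C7, C6, B1 and H1, two bonds form and one breaks: C7-B1 forms, C6-H1 forms, B1-H1 breaks. C7-C6, drawn triple in the alkyne, is drawn double in the product. Now the one change, which is on the borane: the ethyl member has an ethyl group on each of the two oxygens, the cyclopropyl member a cyclopropyl group on each. A cyclopropyl group is a three-membered ring, attached through one of its carbons. Note where the varied group stands: on no reacting atom and on no atom next to C7 or C6. It is bonded to an oxygen, and that oxygen is bonded to B1, so one atom separates it from boron. Each product is an alkene: B1 with its two alkoxy groups on C7, H1 and the methoxy group on C6, boron and methoxy on opposite sides of the C7-C6 double bond.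

Both members' barriers are counted from the separated molecules; the geometries come from B3LYP-D3(BJ)/def2-SVP for both levels; all barriers here are electronic energies in the gas phase; two barriers that lie 1.0 kcal/mol or less apart count as too close to call. The barriers at M06-2X/def2-TZVP are 28.3 kcal/mol for the ethyl member and 25.2 kcal/mol for the cyclopropyl member: the two lie 3.1 kcal/mol apart, and the cyclopropyl member has the lower barrier. At ωB97M-V/def2-TZVP, the ethyl member has a barrier of 26.3 kcal/mol and the cyclopropyl member one of 23.5 kcal/mol; the cyclopropyl member's is the lower by 2.8 kcal/mol. From M06-2X/def2-TZVP to ωB97M-V/def2-TZVP the ethyl member's barrier moves by -2.0 kcal/mol and the cyclopropyl member's by -1.7 kcal/mol; with its sign, as the cyclopropyl member's barrier less the ethyl member's, the gap reads -3.1 kcal/mol and then -2.8 kcal/mol: a move of 0.3 kcal/mol. Over 44 counted pairs, made of 38 reactions of this class, the median size of a barrier's move is 0.3 kcal/mol, that of a gap's move 0.2 kcal/mol; 0.4 kcal/mol or less holds for eight of ten gaps; 26 of the pairs have a gap that is called at M06-2X/def2-TZVP: at ωB97M-V/def2-TZVP the order is kept in 23 of these, turned round in none and too close to call in 3; this pair is among those counted. Where a further pair of the class comes in, take the gap at M06-2X/def2-TZVP as the estimate of the gap at ωB97M-V/def2-TZVP, usually to within 0.4 kcal/mol; against a gap's 0.2 kcal/mol, a barrier's own median move is 0.3 kcal/mol: more, but not twice as much; none of these numbers says how accurate either level is. This pair's gap moves by 0.3 kcal/mol, within the 0.4 kcal/mol that eight of ten keep; the cyclopropyl member has the lower barrier at M06-2X/def2-TZVP and at ωB97M-V/def2-TZVP alike: the order holds.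

How often such an estimate holds was counted on some computed cases of the class; for further cases it may hold less often.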